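We start with what the forecaster has in front of it: the structures, the bonds that change, the level and the medium. It has no number from the calculation, so it cannot see how high the saddle point stands or how long any bond is there. Let us put the step on the board: `O=[c:8]1[o:1][n:4][c:3](-[c:5]2ccc(-c3ccc(C(F)(F)F)cc3)o2)[o:7]1>>O=[C:8]=[O:1].FC(F)(F)c1ccc(-c2cc[c:5]([N:4]=[C:3]=[O:7])o2)cc1`. As drawn, from left to right, this step is a loss of carbon dioxide from a dioxazolone to an isocyanate (the Lossen type).

We read the ring off the labels. C8 carries the exocyclic oxygen and is bonded to O1 and O7, O1 is bonded to N4, N4 to C3, and C3 to O7, which closes a five-membered ring. The furan ring hangs on C3 through its carbon C5, and the furan in turn carries a trifluoromethylphenyl group. As drawn, three bonds break: C5-C3, N4-O1 and C8-O7. One bond forms, C5-N4. So C5 moves from C3 to N4, C3 ends up as the central carbon of the isocyanate with N4 and O7 on either side, and C8 departs with O1 and its exocyclic oxygen as carbon dioxide.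

Now we follow the forecast. The forecaster reasoned that the furan carbon would migrate readily from C3 to N4. The forecaster judged that carbon dioxide as the leaving fragment would lower the cost of the rearrangement. The forecaster assumed that a ring fragmentation with a good migrating group would demand the customary barrier. The forecaster pictured C5-C3 as only moderately stretched at the saddle point. C8-O7 should have lengthened only modestly, since carbon dioxide would be expelled entirely past the transition state. Displacements that small should put the transition state early, on the reactant side of the path.

We turn to the calculation. Unless something else is named, an energy here is an electronic energy at PBE0-D3(BJ)/def2-SVP on geometries from B3LYP-D3(BJ)/def2-SVP in the gas phase and a barrier is counted from the minimum at the reactant end of the path. For this ring the climb comes out as a barrier of 46.4 kcal/mol above the minimum at the reactant end of the path, in electronic energy at PBE0-D3(BJ)/def2-SVP//B3LYP-D3(BJ)/def2-SVP in the gas phase. The blind forecast of 30.0 kcal/mol for the barrier in electronic energy above the minimum at the reactant end of the path at PBE0-D3(BJ)/def2-SVP//B3LYP-D3(BJ)/def2-SVP in the gas phase proved 16.4 kcal/mol too low. Across the whole step the calculation gives a reaction energy that comes to -42.9 kcal/mol between the minima at the two ends of the path, in electronic energy at PBE0-D3(BJ)/def2-SVP//B3LYP-D3(BJ)/def2-SVP in the gas phase.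

At the saddle point we find a single imaginary frequency of 449i cm-1, and the path runs in one stage. On the bond to the furan we write down C5-C3 at 1.44 Å at the reactant end of the path and C5-C3 at 1.49 Å at the transition state. The forecast of 1.60 Å for C5-C3 proved 0.11 Å too long, which counts as a hit. For the ring bond to O7 we write C8-O7 at 1.39 Å at the reactant end of the path and C8-O7 at 2.00 Å at the transition state. The forecast of 1.50 Å for C8-O7 proved 0.50 Å too short. The nitrogen-oxygen bond shows N4-O1 at 1.41 Å at the reactant end of the path and N4-O1 at 1.94 Å at the transition state. The new bond to the furan carbon has C5-N4 at 2.09 Å and C5-N4 at 1.36 Å at the product end of the path.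

Within the imaginary mode, N4-O1 makes up 43% of the stretching of the four forming and breaking bonds in the imaginary mode, and C8-O7 makes up 35% of the stretching of the four forming and breaking bonds in the imaginary mode. Of the two bonds at the furan carbon, C5-N4 makes up 22% of the stretching of the four forming and breaking bonds in the imaginary mode, and C5-C3 makes up 0% of the stretching of the four forming and breaking bonds in the imaginary mode.

How far has each bond come at the saddle point? By bond order is meant the Wiberg bond order in the IAO basis, by charge the IAO charge, at B3LYP-D3(BJ)/def2-SVP. At the furan carbon, C5-N4 stands at 18% of its change in bond order at the transition state, and C5-C3 stands at 18% of its change in bond order. In the ring, N4-O1 stands at 64% of its change in bond order, and C8-O7 stands at 72% of its change in bond order. On average the four forming and breaking bonds stand at 43% of their change in bond order, and the structure has a synchronicity of 0.61 at the transition state. The blind forecast that the transition state would be early does not hold: the saddle point is central.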